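`COC(=O)C[C:7]#[N+:9][S-:2].c1cc([C:8]#[CH:4])ccn1>>COC(=O)C[c:7]1[n:9][s:2][c:8](-c2ccncc2)[cH:4]1`

`CCC[C:7]#[N+:9][S-:2].c1cc([C:8]#[CH:4])ccn1>>CCC[c:7]1[n:9][s:2][c:8](-c2ccncc2)[cH:4]1`

Taken from left to right as drawn, the one reaction is a 1,3-dipolar cycloaddition of a nitrile sulfide to an alkyne and so is the other.

The single change between the two drawings is the group on C7: a (methoxycarbonyl)methyl group in the (methoxycarbonyl)methyl member, a propyl group in the propyl member. The left-hand side of each reaction holds two molecules. One is the nitrile sulfide, an open chain in which C7 is triply bonded to N9 and N9 is bonded to S2, with a formal positive charge on N9 and a formal negative charge on S2. The other, common to both members, is an alkyne: C8 and C4 are joined by a triple bond, C4 bears a hydrogen, and C8 bears a pyridine ring through the ring carbon opposite the ring nitrogen. The right-hand side of each reaction holds one molecule, an isothiazole, whose five-membered ring runs C7, N9, S2, C8, C4 and back to C7. For both members, C7-C4 forms and S2-C8 forms. No bond between the labelled atoms is gone, and the two formal charges are absent on the right-hand side. C7-N9 and C4-C8, each triple on the left-hand side, are ring bonds on the right-hand side. The changed group sits directly on C7 on both sides, on an atom whose bonds change. In the (methoxycarbonyl)methyl member a methylene carbon is bonded to C7, and the ester group stands on that methylene, one carbon away from C7. In the propyl member a chain of three carbons is bonded to C7 through its methylene end.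

Reactants and products keep the structures optimised at B3LYP-D3(BJ)/def2-SVP, at whichever level their energy is computed; either member's reaction energy is a difference between the separate, relaxed molecules of the two sides: right-hand side less left-hand side; which member has the lower, that is the more negative, reaction energy is said only for differences above 1.0 kcal/mol; what is compared throughout is the electronic reaction energy in the gas phase.

At B3LYP-D3(BJ)/def2-SVP the reaction energy of the (methoxycarbonyl)methyl member is -84.6 kcal/mol and that of the propyl member -80.7 kcal/mol; the two differ by 3.9 kcal/mol, with the (methoxycarbonyl)methyl member the lower.

The reaction energies at B3LYP-D3(BJ)/def2-TZVP are -81.6 kcal/mol (the (methoxycarbonyl)methyl member) and -77.7 kcal/mol (the propyl member); the difference comes to 3.9 kcal/mol, and the lower value belongs to the (methoxycarbonyl)methyl member.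

On paper, the propyl member's reaction forwards and the (methoxycarbonyl)methyl member's backwards add up to an exchange, whose energy is the propyl member's reaction energy less the (methoxycarbonyl)methyl member's.

From B3LYP-D3(BJ)/def2-SVP to B3LYP-D3(BJ)/def2-TZVP, +3.0 kcal/mol is the shift of the (methoxycarbonyl)methyl member's reaction energy and +3.0 kcal/mol that of the propyl member's: the difference stays at +3.9 kcal/mol, the same to the tenth.

Within the class (363 counted pairs from 281 reactions), the median sizes are 2.7 kcal/mol for the shift of a reaction energy and 0.3 kcal/mol for the change of a difference; in eight pairs out of ten the change stays at 0.7 kcal/mol or less; for the 186 pairs that can be ranked at B3LYP-D3(BJ)/def2-SVP, the ranking at B3LYP-D3(BJ)/def2-TZVP is the same in 179, reversed in none and too close to call in 7; this pair was itself counted.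

In the case of one more pair from this class, carry the difference at B3LYP-D3(BJ)/def2-SVP over unchanged; eight times out of ten the difference at B3LYP-D3(BJ)/def2-TZVP lies within 0.7 kcal/mol of that; the lower member stays the lower in 179 of 186 pairs that can be ranked; one reaction energy alone shifts by 2.7 kcal/mol in the median, at least double the 0.3 kcal/mol of a difference; agreement between the two settings is counted; the accuracy of either level is a separate matter.

In this pair the difference is the same to the tenth at both settings, within the rule's 0.7 kcal/mol; at B3LYP-D3(BJ)/def2-SVP as at B3LYP-D3(BJ)/def2-TZVP, the lower reaction energy belongs to the (methoxycarbonyl)methyl member.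

How often such an estimate holds was counted on some computed cases of the class; for further cases it may hold less often.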